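`C/[N:5]=[CH:4]/C(O)O.C[CH:7]=O`

On N5 of the first partner sits a methyl group, and on C4 sits a carbon that bears two hydroxyl groups. C7 of the second partner bears a methyl group, a doubly bonded oxygen and the hydrogen H7. The reaction as drawn is `C/[N:5]=[CH:4]/C(O)O.C[CH:7]=O>>C[N:5]([C:7](C)=O)[CH2:4]C(O)O`. C4-H7 forms and N5-C7 forms, C7-H7 breaks, and C4-N5 drops to a single bond. At the transition state the reacting atoms form a ring of four atoms.

From the structures one would expect this ring to be an awkward arrangement for the orbitals. The forecaster reasoned that the substituents would do little to ease it, and that nothing would conjugate strongly enough to lower the barrier.

The forecaster pictured the lone pair of N5 attacking C7, so that N5-C7 would begin to form first. It reasoned that H7 would then slide to C4 as a hydride, and that this transfer would complete beyond the transition state. The forecaster concluded that the path would run in two stages, one of carbon-nitrogen bonding and one of hydride migration. The forecaster judged that the large reorganisation in the ring should keep the transition state central.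

Energies are given in electronic energy at B3LYP-D3(BJ)/def2-SVP in the gas phase, unless something else is named, and a barrier is counted from the complex of the two partners, and bond orders are Wiberg bond orders in the IAO basis and charges are IAO charges.

How high is the climb? It comes out as a barrier of 52.0 kcal/mol in electronic energy above the complex of the two partners at B3LYP-D3(BJ)/def2-SVP in the gas phase. Beside it stands a barrier of 55.5 kcal/mol in electronic energy above the complex of the two partners at ωB97M-V/def2-TZVP//B3LYP-D3(BJ)/def2-SVP in the gas phase. The blind forecast of 38.0 kcal/mol for the barrier in electronic energy above the complex of the two partners at B3LYP-D3(BJ)/def2-SVP in the gas phase was 14.0 kcal/mol too low.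

Where on the path does the transition state lie? The transition state comes at 19% of the stretch of the path in which the bonds change. The blind forecast that the transition state would be central holds: judged by how far the bond changes have come, the transition state is central.

Turning to the sequence: the forecast that N5-C7 would change before C4-H7 along the path has the numbers leaning against it: just past the transition state they put C4-H7 ahead, though not by enough on every measure for a firm call. The shape of the path is the next matter, and here the forecast that the path would run in two stages does not hold: the path has a single stage.

Where do the atoms stand at two further points of the path? Around H7, at 25% of the stretch of the path in which the bonds change the electronic energy at B3LYP-D3(BJ)/def2-SVP in the gas phase is 45.8 kcal/mol above the complex of the two partners, with C4-H7 at 1.19 Å (bond order 0.69), N5-C7 at 1.94 Å (0.53), C7-H7 at 1.56 Å (0.18). For the new bonds N5-C7 and C4-H7, the calculation then has this: at 100% of that stretch the energy is -16.5 kcal/mol, with C4-H7 at 1.10 Å (bond order 0.95), N5-C7 at 1.44 Å (1.00), C7-H7 at 2.37 Å (0.00).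

The point at 100% of that stretch is not the path's end: its energy stands 17.3 kcal/mol above the minimum at the product end of the path. Over the whole path the calculation finds a reaction energy of -33.8 kcal/mol in electronic energy between the minima at the two ends of the path at B3LYP-D3(BJ)/def2-SVP in the gas phase.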